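Start with what is drawn. The three-atom partner `[CH2:3]=[O+:2][O-:7]` has a bare methylene end, C3, a central oxygen O2 with a formal positive charge, and a terminal oxygen O7 with a formal negative charge. The alkene `O=[N+]([O-])/[CH:6]=[CH:8]/C1CC1` carries a nitro group on C6 and a cyclopropyl ring on C8. In the product `O=[N+]([O-])[C@@H:6]1[CH2:3][O:2][O:7][C@H:8]1C1CC1` a new bond C3-C6 forms and a new bond O7-C8 forms. The result is a five-membered ring holding two neighbouring oxygens. The transition state has the exo shape.

From the structures alone, the forecaster reasoned that both ends of the small, unsubstituted three-atom partner are exposed and that such a high-energy species should add to an alkene very easily. It reasoned that the nitro group leaves C8 as the site open to attack by the negatively charged O7. The forecaster expected some extra cost because C3 has to bond to the nitro-bearing carbon and because the alkene would give up its conjugation with the nitro group. For the overall energy, the forecaster argued that two pi bonds are exchanged for two sigma bonds in a nearly relaxed ring, and it thought that the lost conjugation and the weak oxygen-oxygen single bond would offset part of that release.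

Now to how high the saddle point lies, with the convention stated once: barriers are counted from the separated molecules; unless something else is named they are given in electronic energy, in the gas phase, at ωB97M-V/def2-TZVP//B3LYP-D3(BJ)/def2-SVP. For this addition the calculation finds a barrier of -5.2 kcal/mol in electronic energy above the separated molecules at ωB97M-V/def2-TZVP//B3LYP-D3(BJ)/def2-SVP in the gas phase. On the height of the barrier, the blind forecast of 9.0 kcal/mol for the barrier in electronic energy above the separated molecules at ωB97M-V/def2-TZVP//B3LYP-D3(BJ)/def2-SVP in the gas phase came out 14.2 kcal/mol too high. The product side comes out with a -68.9 kcal/mol reaction energy in electronic energy between the separate, relaxed molecules of the two sides at ωB97M-V/def2-TZVP//B3LYP-D3(BJ)/def2-SVP in the gas phase. The blind forecast of -44.0 kcal/mol for the reaction energy in electronic energy between the separate, relaxed molecules of the two sides at ωB97M-V/def2-TZVP//B3LYP-D3(BJ)/def2-SVP in the gas phase came out 24.9 kcal/mol too high.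

The same saddle point can be quoted in other kinds of energy. With zero-point energy included it becomes a barrier of -3.6 kcal/mol in electronic energy with zero-point energy above the separated molecules at ωB97M-V/def2-TZVP//B3LYP-D3(BJ)/def2-SVP in the gas phase, and the enthalpy version is a barrier of -4.2 kcal/mol in enthalpy above the separated molecules at ωB97M-V/def2-TZVP//B3LYP-D3(BJ)/def2-SVP in the gas phase. The step to free energy is the next one: going from electronic energy to free energy (harmonic, 1 atm) at B3LYP-D3(BJ)/def2-SVP in the gas phase raises the barrier, counted from the separated molecules, by 13.5 kcal/mol. That leaves a barrier of 8.4 kcal/mol in free energy (harmonic, 1 atm) above the separated molecules at ωB97M-V/def2-TZVP//B3LYP-D3(BJ)/def2-SVP in the gas phase. Treating the low modes differently yields a barrier of 8.9 kcal/mol in free energy (low modes after Grimme, 1 atm) above the separated molecules at ωB97M-V/def2-TZVP//B3LYP-D3(BJ)/def2-SVP in the gas phase. The standard state of a free energy for dissolved species is a concentration of one mole per litre for every species, in place of the pressure of one atmosphere used for gases. On that footing the number is a barrier of 7.0 kcal/mol in free energy (low modes after Grimme, 1 M) above the separated molecules at ωB97M-V/def2-TZVP//B3LYP-D3(BJ)/def2-SVP in the gas phase.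

Next comes the choice of method on unchanged geometries: on the geometries optimised at B3LYP-D3(BJ)/def2-SVP, the saddle point's and those of the minima on both sides, the barrier in electronic energy above the separated molecules in the gas phase comes to -8.5 kcal/mol at B3LYP-D3(BJ)/def2-SVP, -7.4 kcal/mol at M06-2X/6-31G(d), -4.0 kcal/mol at ωB97X-D/6-311+G(d,p), -6.3 kcal/mol at ωB97X-D/def2-SVP and -5.2 kcal/mol at ωB97M-V/def2-TZVP. Against the geometry's own method, set against B3LYP-D3(BJ)/def2-SVP, ωB97X-D/6-311+G(d,p)//B3LYP-D3(BJ)/def2-SVP raises the barrier, counted from the separated molecules, by 4.6 kcal/mol, both in electronic energy in the gas phase.

Solvent models come at the end. For toluene, going from the gas phase to the SMD (solvation model based on density) continuum model of toluene at B3LYP-D3(BJ)/def2-SVP, in electronic energy, raises the barrier, counted from the separated molecules, by 1.9 kcal/mol. For acetonitrile, going from the gas phase to the SMD (solvation model based on density) continuum model of acetonitrile at B3LYP-D3(BJ)/def2-SVP, in electronic energy, raises the barrier, counted from the separated molecules, by 3.4 kcal/mol.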